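In `C[N:5]([SiH3:9])[C:7](c1cccc(Cl)c1)=[O:3]>>C/[N:5]=[C:7](\c1cccc(Cl)c1)[O:3][SiH3:9]`, N5 bears a methyl group and a silyl group, and its neighbour C7 bears a meta-chlorophenyl ring and a double bond to O3. As drawn, from left to right, this step is a 1,3-shift of a silyl group from nitrogen to oxygen. The reactant is an amide of meta-chlorobenzoic acid with a fully substituted nitrogen: N5 is bonded to the methyl carbon, to Si9 and to C7, and it carries no hydrogen. Si9 is the silicon of the silyl group; it bears three hydrogens and has N5 as its one other neighbour. C7 is the carbonyl carbon, with three neighbours: N5, O3 and one carbon of the aromatic ring. O3 is terminal in the reactant, with C7 as its one partner. The aromatic ring has six carbons, and one ring carbon lies between the carbon bonded to C7 and the carbon that bears the chlorine. Four bonds change among the four labelled atoms Si9, N5, C7 and O3. Si9-N5 breaks and Si9-O3 forms. N5-C7 rises to a double bond, and C7-O3 drops to a single bond. The bond from N5 to the methyl carbon and the bond from C7 to the aromatic ring are absent from this list of changes, and Si9 keeps its three hydrogens. The product, `C/[N:5]=[C:7](/[O:3][SiH3:9])c1cccc(Cl)c1`, is a silyl imidate. New in it are the bond Si9-O3 and the double bond N5-C7: N5 now bears the methyl group and C7 alone, and O3 stands between C7 and Si9.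
Counted from the reactant at its lowest located minimum; in this class one molecule passes through the saddle point; all at B3LYP-D3(BJ)/def2-SVP in the gas phase, the geometries and harmonic frequencies too. The energy that vibrations keep at absolute zero, the zero-point energy, differs between starting point and saddle point: that difference is added. A correction of -0.4 kcal/mol leads from 11.9 kcal/mol in electronic energy to 11.5 kcal/mol with zero-point energy. In the 104 reactions counted for this class the median correction is -0.5 kcal/mol, four in five from -0.8 kcal/mol to -0.3 kcal/mol. Taking 0.5 kcal/mol off the electronic barrier of each of these reactions gave the one with zero-point energy to within 0.3 kcal/mol in at least four cases in five: the margin to keep. For this reaction the median correction gives 11.4 kcal/mol, the computed barrier 11.5 kcal/mol: a gap of 0.1 kcal/mol, inside the margin.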